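A: Begin with what the forecaster saw: the structures, the bonds that change, the level and the medium. It saw no number of the calculation.

B: Then show me the structures.

A: `c12[n:5]cncc2cnn1[C@@H]1[C@@H]([C@@H]([C@@H](CO)O1)O)O.C=C[CH2:8][Br:4]>>n1c[n+:5](c2c(cnn2[C@H]2O[C@H](CO)[C@@H](O)[C@H]2O)c1)[CH2:8]C=C.[Br-:4]`

B: Which atoms matter?

A: N5 is a ring nitrogen of the substrate, and C8 is the carbon of the allyl bromide that carries Br4. N5-C8 forms and C8-Br4 breaks.

B: And the name of the step?

A: In kind, the step is a displacement of halide from an alkyl halide by the ring nitrogen of a pyridine-type ring.

B: What did the forecaster make of N5?

A: The forecaster reasoned that N5 was a poor nucleophile. It thought the second ring nitrogen and the electron-poor fused ring would pull density from it.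

B: Was anything expected to help?

A: The forecaster argued that overlap of the vinyl pi system with the breaking and forming bonds would give a reduction. It reasoned that the sugar hydroxyl groups might also reach toward the departing bromide.

B: What about the charge?

A: The forecaster reasoned that a neutral pair giving an ion pair would have to pay for separated charge through the attraction within the pair. It judged that this would make the transition state late and fairly high in energy.

B: And the cost of the encounter?

A: The forecaster assumed that bringing two separated molecules together would cost free energy on top of an electronic barrier.

B: What geometry went with that?

A: It expected a well-stretched carbon-bromine bond and a fairly short forming N5-C8 bond for a late transition state.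

B: Now the calculation. What stands behind its numbers?

A: The origin of both geometries and energies is the neural network potential OrbMol v2. Energies are gas-phase free energy (298 K, 1 atm, Grimme's treatment of low modes), counted from the separate molecules, unless noted.

B: How high is the step?

A: The step has a 43.9 kcal/mol barrier. The blind forecast of 31.0 kcal/mol for the barrier lies 12.9 kcal/mol under the calculated value. The path was traced from a single starting conformer.

B: What does the saddle point look like?

A: Charges and Wiberg bond orders stem from GFN2-xTB. The two changing bonds there carry an N5-C8 bond order of 0.37 at the saddle point and a C8-Br4 bond order of 0.40. The three reacting atoms stand with N5-C8-Br4 at 156° at the saddle point.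

B: Give me the distances, N5-C8 to begin with.

A: The saddle point has N5-C8 of length 1.95 Å at the saddle, and the product has an N5-C8 length of 1.50 Å at the product end of the path. The blind guess of 2.00 Å for N5-C8 at the saddle is 0.05 Å longer than the calculated value.

B: And C8-Br4?

A: The allyl bromide shows C8-Br4 measuring 1.97 Å at the reactant end, and the saddle point shows a C8-Br4 separation of 2.64 Å at the saddle. The forecast of 2.55 Å for C8-Br4 is 0.09 Å shorter than the calculated value. The potential stands in for ωB97M-V/def2-TZVPD.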